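Bonds to break in `CO[C:10]1=[CH:5][CH2:3][S:6](=O)(=O)[CH2:7][CH:9]=[CH:8]1>>CO/[C:10]([CH:5]=[CH2:3])=[CH:8]/[CH:9]=[CH2:7].O=[S:6]=O`: C3-S6 and C7-S6, the two links from sulfur to carbon in the ring. Bonds to make between atoms not yet joined: none. The step drawn here, read from left to right, is a cheletropic loss of sulfur dioxide from a 2,7-dihydrothiepine 1,1-dioxide to a hexa-1,3,5-triene whose middle double bond is cis along the chain.

Left side, one molecule: a seven-membered ring of six carbons and S6, and S6 carries two oxygens, each drawn double. The ring neighbours of S6 are C3 and C7, both methylene carbons; C3 is joined to C5, and C7 to C9. The ring holds two carbon-carbon double bonds, C5-C10 and C8-C9, linked through the single bond C10-C8. C10 bears a methoxy group and no hydrogen, while C5, C8 and C9 bear one hydrogen each.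

Right side, two molecules: sulfur dioxide, built on S6, and an open methoxy-substituted chain of six carbons, running C3, C5, C10, C8, C9, C7, with C3 and C7 as its methylene ends. C3-C5 rises to a double bond at one end of the chain, and C9-C7 rises to a double bond at the other. C10-C8 rises to a double bond in the middle. C5-C10 drops to a single bond, and C8-C9 drops to a single bond.

A reaction energy is the difference between the separate, relaxed molecules of the two sides; the geometries come from B3LYP-D3(BJ)/def2-SVP and stay the same at both levels; all energies are electronic energies in the gas phase. From B3LYP/def2-SVP to B3LYP-D3(BJ)/def2-SVP this step's reaction energy goes from 2.7 kcal/mol to 11.7 kcal/mol: a shift of +9.0 kcal/mol. Within the class, over 137 counted steps, the median shift is +8.9 kcal/mol and eight of ten fall between +8.4 kcal/mol and +9.9 kcal/mol; among those counted, this step lies inside that span. On a further step of the class, the reaction energy at B3LYP-D3(BJ)/def2-SVP is estimated as the one at B3LYP/def2-SVP plus 8.9 kcal/mol, usually to within 1.0 kcal/mol, as far as that span reaches from the median; what the margin covers is the shift's spread among the counted steps, not the error of either level. Applied to this step, the rule turns 2.7 kcal/mol into 11.6 kcal/mol (plus 8.9 kcal/mol), against 11.7 kcal/mol at B3LYP-D3(BJ)/def2-SVP, a gap of 0.1 kcal/mol, inside the margin.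

How often such an estimate holds was counted on some computed cases of the class; for further cases it may hold less often.

B3LYP-D3(BJ)/def2-SVP puts this step's reaction energy too low: on the same geometries ωB97M-V/def2-TZVP gives +20.5 kcal/mol.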